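`CC[C:9]#[N+:4][C-:5](C)[CH:6]=[CH2:1]`

A: C9 carries an ethyl group and a triple bond to N4, which has a formal plus charge. N4 is bonded to C5, which has a formal minus charge and carries a methyl group and a vinyl group, C6 with its methylene end C1. The chain runs C9, N4, C5, C6, C1, and its two ends are C9 and C1. As drawn: `CC[C:9]#[N+:4][C-:5](C)[CH:6]=[CH2:1]>>CC[C:9]1=[N:4][C:5](C)=[CH:6][CH2:1]1`.

B: What does the drawing change?

A: C9-C1 forms. C9-N4 drops to a double bond, C5-C6 rises to a double bond, and C6-C1 drops to a single bond. The methyl group stays on C5 and the ethyl group on C9. The product holds a five-membered ring and has no formal charges.

As drawn, from left to right, this step is a 1,5-electrocyclisation of a C-vinyl nitrile ylide.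

B: Then the questions are open. How high is the barrier to the new bond, and where does the count start? Does the number move with the level of theory or with the medium?

A: What follows is electronic energy at ωB97M-V/def2-TZVP on geometries from B3LYP-D3(BJ)/def2-SVP in the gas phase, with each barrier counted from the reactant at its lowest located minimum, wherever nothing else is named. The calculation gives a barrier of 9.4 kcal/mol at ωB97M-V/def2-TZVP//B3LYP-D3(BJ)/def2-SVP in the gas phase, in electronic energy, above the reactant at its lowest located minimum.

B: Is there a second starting point for the count?

A: The path has a minimum at its reactant end, a starting point of its own. From there the step has a barrier of 9.0 kcal/mol at ωB97M-V/def2-TZVP//B3LYP-D3(BJ)/def2-SVP in the gas phase, in electronic energy, above the minimum at the reactant end of the path.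

B: Now the level of theory. What do other levels give on the same structures?

A: Level after level on the same structures (the saddle point and the minima on both sides, from B3LYP-D3(BJ)/def2-SVP), the barrier in electronic energy above the reactant at its lowest located minimum in the gas phase reads 12.3 kcal/mol at B3LYP-D3(BJ)/def2-SVP, 12.9 kcal/mol at B3LYP/6-31G(d), 11.8 kcal/mol at B3LYP-D3(BJ)/def2-TZVP, 11.5 kcal/mol at ωB97X-D/def2-SVP and 9.4 kcal/mol at ωB97M-V/def2-TZVP.

B: And how does each one compare with the level of the geometry?

A: Take them one at a time. In the first comparison, going from B3LYP-D3(BJ)/def2-SVP to B3LYP/6-31G(d)//B3LYP-D3(BJ)/def2-SVP, in electronic energy in the gas phase, moves the barrier, counted from the reactant at its lowest located minimum, by 0.6 kcal/mol: the two values count as about the same. In the second, going from B3LYP-D3(BJ)/def2-SVP to B3LYP-D3(BJ)/def2-TZVP//B3LYP-D3(BJ)/def2-SVP, in electronic energy in the gas phase, moves the barrier, counted from the reactant at its lowest located minimum, by 0.5 kcal/mol: the two values count as about the same. In the third, going from B3LYP-D3(BJ)/def2-SVP to ωB97X-D/def2-SVP//B3LYP-D3(BJ)/def2-SVP, in electronic energy in the gas phase, moves the barrier, counted from the reactant at its lowest located minimum, by 0.8 kcal/mol: the two values count as about the same.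

B: What about the medium? How many continuum settings are there to go through?

A: Four, two models for each of two solvents. Start with going from the gas phase to a conductor-like polarizable continuum model of acetonitrile at B3LYP-D3(BJ)/def2-SVP, in electronic energy, moves the barrier, counted from the reactant at its lowest located minimum, by 0.7 kcal/mol: the two values count as about the same. Next, going from the gas phase to the SMD (solvation model based on density) continuum model of acetonitrile at B3LYP-D3(BJ)/def2-SVP, in electronic energy, moves the barrier, counted from the reactant at its lowest located minimum, by 0.6 kcal/mol: the two values count as about the same. For the third, going from the gas phase to a conductor-like polarizable continuum model of toluene at B3LYP-D3(BJ)/def2-SVP, in electronic energy, moves the barrier, counted from the reactant at its lowest located minimum, by 0.4 kcal/mol: the two values count as about the same. For the fourth, going from the gas phase to the SMD (solvation model based on density) continuum model of toluene at B3LYP-D3(BJ)/def2-SVP, in electronic energy, moves the barrier, counted from the reactant at its lowest located minimum, by 0.2 kcal/mol: the two values count as about the same.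

B: Where does the step lead?

A: The step shows a -42.9 kcal/mol reaction energy at B3LYP-D3(BJ)/def2-SVP in the gas phase, in electronic energy, between the minima at the two ends of the path. The step has a -52.1 kcal/mol reaction energy at ωB97M-V/def2-TZVP//B3LYP-D3(BJ)/def2-SVP in the gas phase, in electronic energy, between the minima at the two ends of the path.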